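The first thought on seeing these structures would be to ask which atoms change partners. The reaction as drawn is `C[S@:8]([CH2:1][C:9](Cl)=[CH2:5])=[N:7]C(=O)c1ccc(Cl)cc1>>C[S:8][N:7](C(=O)c1ccc(Cl)cc1)[CH2:5][C:9](Cl)=[CH2:1]`. As drawn, from left to right, this step is a [2,3] rearrangement of an allyl sulfilimine to an N-allyl sulfenamide. On the left, S8 carries a methyl group, the methylene carbon C1 and a double bond to N7, and N7 carries the aroyl group. C1 is joined to C9, which bears a chlorine atom and is double-bonded to the terminal methylene carbon C5. On the right, N7 is bonded to S8, to C5 and to the carbonyl carbon, and S8 keeps its methyl group. The C5-N7 bond forms and the C1-S8 bond breaks. The C5-C9 bond drops to a single bond and the C9-C1 bond rises to a double bond. The chlorine atom stays on C9, and the drawn double bond between sulfur and nitrogen has become a single bond.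

The forecaster pictured S8, C1, C9, C5 and N7 in one cyclic transition state. It reasoned that the C1-S8 bond would lengthen while the nitrogen lone pair on N7 would reach for C5. The forecaster judged the driving force to be strong. It reasoned that the nitrogen would end as an ordinary amide nitrogen conjugated with the aroyl carbonyl. A much more stable product should bring the transition state before the geometry had moved far toward the product. The forecaster argued that bond breaking and bond forming would be coupled in this step. It concluded that the transition state would be central. The forecaster pictured the stretched C1-S8 bond and the forming C5-N7 bond in a fairly symmetric arrangement. The forecaster reasoned that the aroyl group would reduce the nucleophilicity of nitrogen. It expected the chlorine on C9 to deactivate the alkene slightly toward attack at C5. The conformational freedom lost in the cyclic arrangement should add an entropic cost. The forecaster concluded that the barrier would be a little higher than for an allyl sulfilimine with a plain nitrogen.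

The calculation starts from the two ends of the path. What follows is free energy (low modes after Grimme, 1 atm) at ωB97M-V/def2-TZVP on geometries from B3LYP-D3(BJ)/def2-SVP in the gas phase, with each barrier counted from the minimum at the reactant end of the path, wherever nothing else is named. Between those two ends lies a reaction energy of -18.5 kcal/mol at ωB97M-V/def2-TZVP//B3LYP-D3(BJ)/def2-SVP in the gas phase, in free energy (low modes after Grimme, 1 atm), between the minima at the two ends of the path. The barrier, counted from the reactant at its lowest located minimum, moves by 0.6 kcal/mol on the way from the gas phase into the SMD (solvation model based on density) continuum model of acetonitrile, at B3LYP-D3(BJ)/def2-SVP, in electronic energy: the two values count as about the same. The barrier, counted from the reactant at its lowest located minimum, moves by 0.6 kcal/mol on the way from the gas phase into the SMD (solvation model based on density) continuum model of toluene, at B3LYP-D3(BJ)/def2-SVP, in electronic energy: the two values count as about the same. The height of the climb is the question after that. Level after level on the same structures (the saddle point and the minima on both sides, from B3LYP-D3(BJ)/def2-SVP), the barrier in free energy (low modes after Grimme, 1 atm) above the minimum at the reactant end of the path in the gas phase reads 10.4 kcal/mol at B3LYP-D3(BJ)/def2-SVP, 16.6 kcal/mol at M06-2X/6-31G(d), 20.3 kcal/mol at M06-2X/def2-TZVP, 13.6 kcal/mol at PBE0-D3(BJ)/def2-SVP and 21.3 kcal/mol at ωB97M-V/def2-TZVP. The blind forecast of 22.0 kcal/mol for the barrier in free energy (low modes after Grimme, 1 atm) above the minimum at the reactant end of the path at ωB97M-V/def2-TZVP//B3LYP-D3(BJ)/def2-SVP in the gas phase lies 0.7 kcal/mol over the calculated value and counts as a hit.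

The geometry of the reacting atoms comes next, beginning with the bond that breaks. The optimised reactant has C1-S8 at 1.89 Å at the reactant end of the path. The computed transition state has C1-S8 at 2.42 Å at the transition state. The forecast of 2.32 Å for C1-S8 is 0.10 Å shorter than the calculated value and counts as a hit. The bond that forms appears in the same structure as C5-N7 at 2.29 Å. The forecast of 2.15 Å for C5-N7 is 0.14 Å shorter than the calculated value and counts as a hit. The optimised product has C5-N7 at 1.46 Å at the product end of the path.

Charges and bond orders describe the same structures in another way. The bond orders are of Wiberg's kind, in the IAO basis and the charges are IAO charges, at B3LYP-D3(BJ)/def2-SVP. The reactant carries S8 with a charge of 0.86 e at the reactant end of the path and N7 with a charge of -0.68 e. The transition state carries S8 with a charge of 0.58 e at the transition state and N7 with a charge of -0.55 e. Its bond orders include C5-N7 with a bond order of 0.27 and C1-S8 with a bond order of 0.40. The two carbon-carbon bonds of the allyl unit appear there as C9-C1 with a bond order of 1.40 and C5-C9 with a bond order of 1.51. The remaining question is how far the reaction has travelled at this point. C5-N7 has covered 27% of the way to its product bond order, and C1-S8 has covered 52% of the way to its product bond order. On average the two forming and breaking bonds stand at 40% of their change in bond order. Along the path the bonds change in one stage. At the transition state, C1-S8 is further along than C5-N7. The blind forecast that the transition state would be central does not hold: the transition state is early.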